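I read the groups on the reacting atoms off the drawing: `COC(=O)[C:9]1=[CH:3]CCCC1=O.C[C:2](=[O:4])[O:10][OH:5]>>COC(=O)[C@@:9]12C(=O)CCC[C@@H:3]1[O:5]2.C[C:2]([OH:4])=[O:10]`. C9 carries the ester group and is bonded to the ring ketone carbon. C3 carries one hydrogen and a ring methylene, and C3 and C9 share the double bond. The ring of the first reactant has six atoms. On the other partner, O5 carries H5 and is bonded to O10. O10 sits on C2, which also bears the carbonyl oxygen O4 and a methyl group.

As drawn, from left to right, this step is an epoxidation of an alkene by a peracid (the Prilezhaev reaction).

I list what must change. C9-O5 and C3-O5 form, so O5 joins both alkene carbons. H5-O4 forms. O5-H5 and O5-O10 break. Three bonds form and two break. C9-C3 drops to a single bond, O10-C2 rises to a double bond, and C2-O4 drops to a single bond.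

What would one expect from these structures? The forecaster reasoned that the ester and the ketone on C9 would leave the double bond a poor nucleophile toward O5. The barrier should stand above that of a simple alkene. The forecaster argued that cleavage of the weak O5-O10 bond would drive the oxygen transfer. H5 should stay on O5 until the transfer is committed, so O5-O10 should change before O5-H5. The forecaster judged that an electron-poor alkene would give a late transition state. All five bond changes should pass through one transition state with no intermediate, in a single stage.

Now I follow the path from the reactant end. The level is B3LYP-D3(BJ)/def2-SVP in the gas phase, the energies are given in electronic energy and a barrier is counted from the complex of the two partners, unless something else is named. The bond orders are of Wiberg's kind, in the IAO basis and the charges are IAO charges.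

O5 and H5 are the atoms to watch. In the calculation, once 3% of the stretch of the path in which the bonds change lies behind, the electronic energy at B3LYP-D3(BJ)/def2-SVP in the gas phase has come to 15.9 kcal/mol above the complex of the two partners; C9-O5 measures 2.50 Å (bond order 0.03), C3-O5 measures 2.34 Å (0.06), H5-O4 measures 1.72 Å (0.10), O5-H5 measures 0.99 Å (0.75), O5-O10 measures 1.45 Å (0.93).

Where does the transition state lie? The transition state comes at 44% of the stretch of the path in which the bonds change.

On the position of this saddle point, the blind forecast that the transition state would be late does not hold: early or late is judged here by the bond orders: on average the several forming and breaking bonds have come 32% of their way at the transition state (early under 40%, late over 60%), which makes it early; the place on the way, in per cent of the stretch, is a second measure.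

I want its height next. The calculation gives a barrier of 37.4 kcal/mol at ωB97M-V/def2-TZVP//B3LYP-D3(BJ)/def2-SVP in the gas phase, in electronic energy, above the complex of the two partners. Beside it I set a barrier of 29.6 kcal/mol at B3LYP-D3(BJ)/def2-SVP in the gas phase, in electronic energy, above the complex of the two partners. The blind forecast of 20.0 kcal/mol for the barrier in electronic energy above the complex of the two partners at B3LYP-D3(BJ)/def2-SVP in the gas phase lies 9.6 kcal/mol under the calculated value.

Do O5-O10 and O5-H5 change together or one after the other? The blind forecast that O5-O10 would change before O5-H5 along the path holds: along the path O5-O10 changes before O5-H5. I pin that down with the two bonds on O5: O5-O10 is half changed at 44% of the stretch of the path in which the bonds change, and O5-H5 is half changed at 78% of that stretch.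

Now the proton. Along the path H5-O4 and O5-H5 change together.

The blind forecast that the path would run in one stage holds: the path runs in one stage.

Back to H5 and O4, with O5 still in view: once 75% of the stretch of the path in which the bonds change lies behind, the electronic energy at B3LYP-D3(BJ)/def2-SVP in the gas phase has come to 16.1 kcal/mol above the complex of the two partners; C9-O5 measures 1.86 Å (bond order 0.57), C3-O5 measures 1.59 Å (0.78), H5-O4 measures 1.36 Å (0.36), O5-H5 measures 1.17 Å (0.50), O5-O10 measures 2.15 Å (0.15).

The path goes on beyond the point at 75% of that stretch: the energy there is still 56.4 kcal/mol above the minimum at the product end of the path.

The whole step has a reaction energy of -40.3 kcal/mol at B3LYP-D3(BJ)/def2-SVP in the gas phase, in electronic energy, between the minima at the two ends of the path.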